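`COC(=O)[C:4]1=[C:10](c2ccco2)[O:9][C:2](=[O:7])[C:1]1=[O:8]`

Start with the ring, and read off what sits on it. You have five ring atoms: O9, C2, C1, C4 and C10. C2 carries O7 as a carbonyl oxygen and stands between the ring oxygen O9 and C1. C1 carries O8 as a second carbonyl oxygen. C4 bears the ester group, C10 bears the furyl ring, and these two carbons share the ring's double bond. Here is the step as drawn: `COC(=O)[C:4]1=[C:10](c2ccco2)[O:9][C:2](=[O:7])[C:1]1=[O:8]>>COC(=O)[C:4]([C:10](c1ccco1)=[O:9])=[C:1]=[O:8].[C-:2]#[O+:7]`. The step drawn here, read from left to right, is a loss of carbon monoxide from a furan-2,3-dione to an alpha-oxoketene.

What must go? Two bonds break, O9-C2 and C2-C1, and C2 leaves with O7. On the right of the arrow, O9 sits as a carbonyl oxygen on C10, C1 is the middle carbon of the ketene, C4-C10 has dropped to a single bond, and C2-O7 has risen to a triple bond.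

From the structures one would expect the two breaking bonds to differ. In the forecaster's view C2-C1 would be the weak one, since it joins two carbonyl carbons. The forecaster thought O9-C2 would be harder to stretch. The forecaster expected one concerted stage in which C2-C1 would stretch first and O9-C2 would let go only then. The forecaster reasoned that the furyl ring on C10 and the ester group on C4 would lower the barrier. The forecaster reasoned that losing carbon monoxide would be close to thermoneutral, so it expected the transition state near the middle of the path.

Now follow the path with me. Energies are given in electronic energy at B3LYP-D3(BJ)/def2-SVP in the gas phase and a barrier is counted from the minimum at the reactant end of the path, unless something else is named. The bond orders are of Wiberg's kind, in the IAO basis.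

Where does the transition state lie? The transition state lies at 48% of the stretch of the path in which the bonds change. Look at O9-C2 and C2-C1 there: at 48% of the stretch of the path in which the bonds change, the electronic energy at B3LYP-D3(BJ)/def2-SVP in the gas phase is 29.7 kcal/mol above the minimum at the reactant end of the path, with O9-C2 at 2.07 Å (bond order 0.24), C2-C1 at 2.07 Å (0.36).

How high is the climb? It comes out as a 28.1 kcal/mol barrier above the minimum at the reactant end of the path, in electronic energy at ωB97M-V/def2-TZVP//B3LYP-D3(BJ)/def2-SVP in the gas phase, and as a 29.7 kcal/mol barrier above the minimum at the reactant end of the path, in electronic energy at B3LYP-D3(BJ)/def2-SVP in the gas phase. The blind forecast of 30.0 kcal/mol for the barrier in electronic energy above the minimum at the reactant end of the path at B3LYP-D3(BJ)/def2-SVP in the gas phase lies 0.3 kcal/mol over the calculated value and counts as a hit.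

How far have the two breaking bonds gone at the transition state? The blind forecast that the transition state would be central does not hold: at the transition state the two breaking bonds stand, on average, at 67% of their change in bond order; under 40% counts as early and over 60% as late, so it is late; the per cent of the stretch measures something else, the place on the way.

Do the bonds change together or one after the other? The blind forecast that the path would run in one stage holds: along the path the bonds change in one stage. As for the sequence, the forecast that C2-C1 would change before O9-C2 along the path does not hold: along the path O9-C2 changes before C2-C1. O9-C2 is half changed at 26% of the stretch of the path in which the bonds change, and C2-C1 is half changed at 42% of that stretch.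

Then take O9-C2 and C2-C1 again: at 98% of the stretch of the path in which the bonds change, the electronic energy at B3LYP-D3(BJ)/def2-SVP in the gas phase is 23.7 kcal/mol above the minimum at the reactant end of the path, with O9-C2 at 2.49 Å (bond order 0.07), C2-C1 at 2.69 Å (0.05). At 98% of that stretch the path is not yet at its end: the energy there lies 5.6 kcal/mol above the minimum at the product end of the path. The calculation gives an 18.1 kcal/mol reaction energy between the minima at the two ends of the path, in electronic energy at B3LYP-D3(BJ)/def2-SVP in the gas phase. At this level and between these minima, the step is more uphill than the forecaster's guess of close to thermoneutral. This step's reaction energy is better taken from ωB97M-V/def2-TZVP, which on the same geometries gives +10.4 kcal/mol.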